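In `O=[C:3]=[CH:8]/[CH:1]=[CH:7]\[CH:2]=[CH:6]/c1ccccn1>>O=[C:3]1[CH:8]=[CH:1][CH:7]=[CH:2][C@H:6]1c1ccccn1`, two groups sit on the ends of an open carbon chain: C3 belongs to the ketene unit and bears the oxygen atom, and C6 bears a pyridine ring, attached through the ring carbon next to the ring nitrogen. The step drawn here, read from left to right, is a six-electron ring closure of a dienylketene to a cyclohexa-2,4-dienone. The chain runs through six carbon atoms in the sequence C3, C8, C1, C7, C2, C6. C3 carries no hydrogen atom, and each of the other five carries one. Double bonds join C3 to C8, C1 to C7 and C2 to C6, and single bonds join C8 to C1 and C7 to C2. The reacting atoms are the two chain ends, and the new bond C3-C6 forms between them. C3-C8 drops to a single bond and C8-C1 rises to a double bond; C1-C7 drops to a single bond and C7-C2 rises to a double bond; C2-C6 drops to a single bond. The product is a six-membered carbocycle in which C3 is a ring ketone carbon and C6 is a saturated ring carbon bearing one hydrogen atom and the pyridine ring. One level throughout, B3LYP-D3(BJ)/def2-SVP, geometries and harmonic frequencies included; 298.15 K, an ideal gas at 1 atm; in this class one molecule passes through the saddle point; each barrier is taken from the reactant at its lowest located minimum. A free energy of activation holds more than the electronic barrier: the changes in zero-point energy and thermal enthalpy, and the entropy change times minus the temperature. A correction of +1.0 kcal/mol leads from this step's barrier of 17.6 kcal/mol in electronic energy to 18.6 kcal/mol in free energy. In the 122 steps counted for this class the median correction is +1.3 kcal/mol, four in five from +0.5 kcal/mol to +2.1 kcal/mol; this step's correction lies inside that range. Adding 1.3 kcal/mol to the electronic barrier of each of these steps gave the one in free energy to within 0.8 kcal/mol in at least four cases in five: the margin to keep. This step's own sum, 18.9 kcal/mol, misses the computed 18.6 kcal/mol by 0.3 kcal/mol: inside the margin.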